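`C[S:2]Cc1c(F)c(F)c(F)c(F)c1F.CO[CH2:1][Br:4]`

What happens when this sulfide meets this bromide, which bonds change, and how high is the climb?

Let us start with what the drawing gives us. In the sulfide, the sulfur S2 sits between two carbons: a methyl group on one hand and a methylene on the other. That methylene leads to a benzene ring. The ring carries five fluorine atoms, one on every position except the one holding the methylene. The partner is small: its carbon C1 is a methylene that carries a methoxy oxygen and the bromine Br4. Here is the step: `C[S:2]Cc1c(F)c(F)c(F)c(F)c1F.CO[CH2:1][Br:4]>>CO[CH2:1][S@+:2](C)Cc1c(F)c(F)c(F)c(F)c1F.[Br-:4]`. The step drawn here, read from left to right, is a bimolecular alkylation of a sulfide by an alkyl halide to a sulfonium salt. Read across the arrow, S2-C1 forms and C1-Br4 breaks. S2 ends up with three carbon neighbours and a positive formal charge, and Br4 leaves as bromide.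

From the structures alone, what would one expect? The forecaster reasoned that the oxygen on C1 would help carry positive charge as C1-Br4 stretched. The forecaster expected C1-Br4 to change before S2-C1. The forecaster judged that the transition state would be central. The forecaster pictured a single displacement in one stage, with no cation as an intermediate. The forecaster argued that the oxygen would lower the cost of the climb. The forecaster thought that the fluorinated ring would weaken S2 as a nucleophile, and it thought that separating charge would cost some energy.

To follow the path we need a common footing: energies are given in electronic energy at B3LYP-D3(BJ)/ma-def2-SVP (with p functions on hydrogen) in a conductor-like polarizable continuum model of acetonitrile, unless something else is named, and a barrier is counted from the complex of the two partners; the geometries were optimised in that medium too. One more convention for the bonds: by bond order is meant the Wiberg bond order in the IAO basis.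

Look now at S2, C1 and Br4: 50% into the stretch of the path in which the bonds change, the electronic energy at B3LYP-D3(BJ)/ma-def2-SVP (with p functions on hydrogen) in a conductor-like polarizable continuum model of acetonitrile stands at 8.5 kcal/mol above the complex of the two partners; S2-C1 is 2.72 Å long (bond order 0.21), C1-Br4 is 2.76 Å long (0.28).

Where does the transition state lie? The transition state lies at 61% of the stretch of the path in which the bonds change.

How high does it stand? The calculation gives a barrier in electronic energy above the complex of the two partners at ωB97M-V/def2-TZVP//B3LYP-D3(BJ)/ma-def2-SVP (with p functions on hydrogen) in a conductor-like polarizable continuum model of acetonitrile that comes to 12.2 kcal/mol. Beside it stands a barrier in electronic energy above the complex of the two partners at B3LYP-D3(BJ)/ma-def2-SVP (with p functions on hydrogen) in a conductor-like polarizable continuum model of acetonitrile that comes to 8.8 kcal/mol. The blind forecast of 15.0 kcal/mol for the barrier in electronic energy above the complex of the two partners at B3LYP-D3(BJ)/ma-def2-SVP (with p functions on hydrogen) in a conductor-like polarizable continuum model of acetonitrile lies 6.2 kcal/mol over the calculated value.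

As for the position of the transition state, the blind forecast that the transition state would be central holds: the two forming and breaking bonds have made 58% of their change in bond order at the transition state, on average: by that measure (under 40% early, over 60% late) it is central; where it lies on the way, in per cent of the stretch, is another measure.

Do the two bonds change together or one after the other? The blind forecast that C1-Br4 would change before S2-C1 along the path holds: along the path C1-Br4 changes before S2-C1. In the calculation, C1-Br4 reaches half of its change at 35% of the stretch of the path in which the bonds change, and S2-C1 reaches half of its change at 71% of that stretch.

Now look at S2 and Br4 once more: 74% into the stretch of the path in which the bonds change, the electronic energy at B3LYP-D3(BJ)/ma-def2-SVP (with p functions on hydrogen) in a conductor-like polarizable continuum model of acetonitrile stands at 8.4 kcal/mol above the complex of the two partners; S2-C1 is 2.39 Å long (bond order 0.47), C1-Br4 is 3.04 Å long (0.10). The point at 74% of that stretch is not the path's end: its energy stands 8.3 kcal/mol above the minimum at the product end of the path. The step comes with a reaction energy in electronic energy between the minima at the two ends of the path at B3LYP-D3(BJ)/ma-def2-SVP (with p functions on hydrogen) in a conductor-like polarizable continuum model of acetonitrile that comes to 0.1 kcal/mol. The blind forecast that the path would run in one stage holds: the path runs in one stage.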